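`CC(=O)/[CH:1]=[N+:8](/C)[O-:3].C[C:6]([N+](=O)[O-])=[CH2:4]>>CC(=O)[C@@H:1]1[N:8](C)[O:3][C@@:6](C)([N+](=O)[O-])[CH2:4]1`

`C/[CH:1]=[N+:8](/C)[O-:3].C[C:6]([N+](=O)[O-])=[CH2:4]>>C[C@@H:1]1[N:8](C)[O:3][C@@:6](C)([N+](=O)[O-])[CH2:4]1`

Taken from left to right as drawn, the one reaction is a 1,3-dipolar cycloaddition of a nitrone to an alkene and so is the other.

One group separates the two reactions: the acetyl member carries an acetyl group on C1, and the methyl member carries a methyl group there. Each left-hand side holds two separate molecules. One is the nitrone, where C1 is double-bonded to N8, N8 bears a methyl group and a positive charge, and O3, bonded to N8, bears a negative charge. The other is the alkene, the same molecule in both members: a methylene end, C4, double-bonded to C6, with C6 carrying a methyl group and a nitro group. Each right-hand side holds one molecule, a five-membered ring running C1, C4, C6, O3, N8 and closing on C1. C1-C4 forms and O3-C6 forms, in both members alike. C1-N8 drops to a single bond, and C4-C6 drops to a single bond. The charges on N8 and O3 are gone from the drawing. The changed group stands directly on C1 on both sides: on the left on the carbon of the double bond to N8, on the right on the ring carbon that holds the new bond to C4.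

The same structures, those optimised at B3LYP-D3(BJ)/def2-SVP, are used at both levels; right-hand side less left-hand side, taken between the separate, relaxed molecules of the two sides: that is either member's reaction energy; lower means more negative or less positive, and a lower member is named only where the two differ by more than 1.0 kcal/mol; the four reaction energies are electronic energies, computed for the gas phase.

At B3LYP-D3(BJ)/def2-SVP, -32.1 kcal/mol is computed as the reaction energy of the acetyl member, -34.5 kcal/mol as that of the methyl member; the difference comes to 2.4 kcal/mol, and the lower value belongs to the methyl member.

The reaction energies at ωB97M-V/def2-TZVP are -38.1 kcal/mol (the acetyl member) and -37.7 kcal/mol (the methyl member); with a difference of 0.4 kcal/mol no lower member is named.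

Subtracting the acetyl member's reaction energy from the methyl member's gives the energy of a formal exchange: the methyl member's reaction forwards, the acetyl member's backwards.

Between B3LYP-D3(BJ)/def2-SVP and ωB97M-V/def2-TZVP the shifts in reaction energy are -6.0 kcal/mol for the acetyl member, -3.2 kcal/mol for the methyl member; the difference between the two changes by 2.8 kcal/mol, from -2.4 kcal/mol to +0.4 kcal/mol.

For this class the count runs over 278 pairs, which draw on 342 reactions: a reaction energy shifts by 3.6 kcal/mol in the median, a difference by 0.8 kcal/mol (sizes only); eight in ten differences change by 1.7 kcal/mol at most; ranking is possible at B3LYP-D3(BJ)/def2-SVP for 191 pairs: at ωB97M-V/def2-TZVP the ranking comes out the same in 161, opposite in 1, too close to call in 29; this pair was itself counted.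

Looking ahead to the next pair of this class, estimate the difference at ωB97M-V/def2-TZVP by the one at B3LYP-D3(BJ)/def2-SVP; eight times out of ten the two lie within 1.7 kcal/mol; in 161 of the 191 ranked pairs the lower member stays the same; one reaction energy alone shifts by 3.6 kcal/mol in the median, at least double the 0.8 kcal/mol of a difference; what is measured is the change of level, not the error of either level.

Carried over unchanged, this pair's difference would be off by 2.8 kcal/mol, outside the 1.7 kcal/mol allowed; and a ranking is possible at B3LYP-D3(BJ)/def2-SVP (the methyl member lower) but not at ωB97M-V/def2-TZVP.

How often such an estimate holds was counted on some computed cases of the class; for further cases it may hold less often.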